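A: Read `CC(C)(C)[C:4]1=[CH:5][C@H:8](C)[S:3](=O)(=O)[CH2:6]1>>CC(C)(C)[C:4](/[CH:5]=[CH:8]\C)=[CH2:6].O=[S:3]=O` by its bonds: C8-S3 and C6-S3 break, C8-C5 rises to a double bond, C4-C6 rises to a double bond, and C5-C4 drops to a single bond.

B: Does any pair of atoms become newly bonded?

A: None does. Every bond on that list joins atoms that are already neighbours in the reactant. Five atoms make up its ring: one sulfur and four carbons.

B: Place them for me.

A: S3 carries two oxygens and is bonded to C6 and C8. C6 is a methylene carbon bonded to C4. C4 carries the tert-butyl group and is double-bonded to C5. C5 bears one hydrogen and is bonded to C8. C8 is the stereocentre, with a hydrogen, the methyl group, C5 and S3 as its four neighbours.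

B: And the right-hand side of the arrow?

A: There are two molecules. One is the open chain: C6, C4, C5 and C8 are the four carbons of the diene's chain, and its double bonds are C4-C6 and C8-C5. The tert-butyl group stays on C4 and the methyl group stays on C8. The other molecule is S3 with its two oxygens and no carbon neighbour left.

A: The step drawn here, read from left to right, is a cheletropic loss of sulfur dioxide from a 3-sulfolene to a diene.

B: That leaves two questions. Where on the path does the transition state lie? And do C8-S3 and C6-S3 change together or one after the other?

A: Let us walk the path from the reactant end. Bond orders are Wiberg bond orders in the IAO basis and charges are IAO charges. Unless something else is named, an energy here is an electronic energy at B3LYP-D3(BJ)/def2-SVP in the gas phase, and a barrier is counted from the minimum at the reactant end of the path.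

B: Near the start of the stretch in which the bonds change, what is there to look at?

A: Look at S3 and its two carbon neighbours, C8 and C6. In the calculation, 3% into the stretch of the path in which the bonds change, the electronic energy at B3LYP-D3(BJ)/def2-SVP in the gas phase stands at 6.2 kcal/mol above the minimum at the reactant end of the path; C8-S3 is 1.93 Å long (bond order 0.67), C6-S3 is 1.86 Å long (0.72).

B: Stay with the same two bonds and go on to the next point. How long are they there, and what bond orders do they carry?

A: On the computed path, 50% into that stretch the energy stands at 23.9 kcal/mol; C8-S3 is 2.45 Å long (bond order 0.30), C6-S3 is 2.19 Å long (0.44). At 50% of that stretch the path is not yet at its end: the energy there lies 18.8 kcal/mol above the minimum at the product end of the path. The calculation assigns the step a reaction energy in electronic energy between the minima at the two ends of the path at B3LYP-D3(BJ)/def2-SVP in the gas phase that comes to 5.1 kcal/mol.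

B: Where does the transition state lie?

A: The transition state lies at 55% of the stretch of the path in which the bonds change. Judged by how far the bond changes have come, the transition state is central.

B: How high is the climb to it?

A: In the calculation the step carries a 24.2 kcal/mol barrier in electronic energy above the minimum at the reactant end of the path at B3LYP-D3(BJ)/def2-SVP in the gas phase. Beside it stands a 39.9 kcal/mol barrier in electronic energy above the minimum at the reactant end of the path at ωB97M-V/def2-TZVP//B3LYP-D3(BJ)/def2-SVP in the gas phase.

B: Is there an intermediate anywhere between the two ends of the path?

A: The path runs in one stage.

B: Back to the two sulfur bonds, then. Where along the stretch does each of C8-S3 and C6-S3 reach the midpoint of its change?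

A: C8-S3 is half changed at 43% of the stretch of the path in which the bonds change, and C6-S3 is half changed at 53% of that stretch. B3LYP-D3(BJ)/def2-SVP puts this step's reaction energy too low: on the same geometries ωB97M-V/def2-TZVP gives +17.3 kcal/mol.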